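What do the two molecules in this step look like, and which bonds are new once they have reacted?

Start with the groups in the drawing, `CC(C)[C:2]#[N+:6][O-:7].CCO[C:3]#[CH:9]>>CCO[c:3]1[c:2](C(C)C)[n:6][o:7][cH:9]1`: an isopropyl group sits on C2, an ethoxy group sits on C3 through its oxygen, and C9 carries one hydrogen. As drawn, from left to right, this step is a 1,3-dipolar cycloaddition of a nitrile oxide to an alkyne. The nitrile oxide `CC(C)[C:2]#[N+:6][O-:7]` is a chain of three reacting atoms: C2 is triple-bonded to N6, N6 carries a formal positive charge, and O7, bonded to N6, carries a formal negative charge. The alkyne `[CH:9]#[C:3]OCC` is ethoxyacetylene, with a triple bond between C3 and C9, and C9 is its terminal carbon. The product `CCO[c:3]1[cH:9][o:7][n:6][c:2]1C(C)C` is one neutral molecule, an isoxazole, whose ring of five atoms runs O7, N6, C2, C3, C9. Two bonds are new on the product side: C2-C3 joins the carbon of the nitrile oxide to the ethoxy-bearing carbon of the alkyne, and O7-C9 joins the oxygen to the terminal carbon. No atom leaves. The triple bonds C2-N6 and C3-C9 are gone, and each of these atom pairs stands in the product as a ring bond. The formal charges on N6 and O7 are gone as well.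

The two levels differ in how the energy is computed, not in the structures: the geometries are those of B3LYP-D3(BJ)/def2-SVP; by reaction energy is meant the difference between the separate, relaxed molecules of the two sides; the comparison is of electronic energies in the gas phase. This step's reaction energy reads -85.0 kcal/mol at B3LYP-D3(BJ)/def2-SVP and -78.4 kcal/mol at B3LYP-D3(BJ)/def2-TZVP: the reaction energy shifts by +6.6 kcal/mol. For this class (373 counted steps), the shift has a median of +6.4 kcal/mol, eight of ten from +5.4 kcal/mol to +7.6 kcal/mol; this step is not among those counted; it lies inside that span. For a further step in this class, the reaction energy at B3LYP-D3(BJ)/def2-TZVP is estimated as the one at B3LYP-D3(BJ)/def2-SVP plus 6.4 kcal/mol, allowing 1.2 kcal/mol, that span's farthest reach from its median; it is the shift's spread that the margin measures: how near either level comes to the true value is another matter. On this step: -85.0 kcal/mol plus 6.4 kcal/mol gives -78.6 kcal/mol; the calculation at B3LYP-D3(BJ)/def2-TZVP has -78.4 kcal/mol; the difference, 0.2 kcal/mol, is inside the margin; if the 6.4 kcal/mol is left out, the gap comes to 6.6 kcal/mol.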